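`CC[C:1](CCC/[CH:2]=[CH:9]/[CH:5]=[CH2:6])=[CH2:8]`

The reacting atoms of this substrate carry few groups, and all of them can be read off the drawing. C1 bears an ethyl group and a chain of three methylene carbons that leads to C2, and its double bond runs to the methylene end C8. C2 carries that same chain and is doubly bonded to C9. C9 is joined to C5, and C5 is doubly bonded to the methylene end C6. The step as drawn is `CC[C:1](CCC/[CH:2]=[CH:9]/[CH:5]=[CH2:6])=[CH2:8]>>CC[C@:1]12CCC[C@@H:2]1[CH:9]=[CH:5][CH2:6][CH2:8]2`.

As drawn, from left to right, this step is an intramolecular Diels-Alder reaction.

Two bonds form, C6-C8 and C2-C1. C5-C9 rises to a double bond, while C6-C5, C9-C2 and C8-C1 each drop to a single bond. The drawn product holds a five-membered ring fused to a six-membered ring, and the calculation follows the path on which that ring fusion is trans.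

The forecaster reasoned that the system was unactivated, with only alkyl groups on the reacting units. It expected a barrier typical of an unactivated hydrocarbon system, lowered a little by the tether and raised by the trans geometry and by the quaternary centre at C1. The forecaster argued that C1 and C2 carried substituents and that C6 and C8 were unsubstituted terminal carbons. C6-C8 should then change ahead of C2-C1. Both bonds should still form in one concerted event with no intermediate, so a path of one stage was expected. The forecaster pictured the transition state as central.

Now the path, taken from the reactant end onward. The setting, unless another is named: electronic energy, B3LYP-D3(BJ)/def2-SVP, the gas phase, with a barrier measured from the minimum at the reactant end of the path. Bond orders are Wiberg bond orders in the IAO basis.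

Where does the transition state lie? The transition state comes at 48% of the stretch of the path in which the bonds change. Attention goes to C6-C8 and C2-C1 here: once 48% of the stretch of the path in which the bonds change lies behind, the electronic energy at B3LYP-D3(BJ)/def2-SVP in the gas phase has come to 21.4 kcal/mol above the minimum at the reactant end of the path; C6-C8 measures 2.23 Å (bond order 0.40), C2-C1 measures 2.25 Å (0.33).

How high is this saddle point? The calculation gives a barrier of 25.7 kcal/mol at ωB97M-V/def2-TZVP//B3LYP-D3(BJ)/def2-SVP in the gas phase, in electronic energy, above the minimum at the reactant end of the path, beside a barrier of 21.4 kcal/mol at B3LYP-D3(BJ)/def2-SVP in the gas phase, in electronic energy, above the minimum at the reactant end of the path. The blind forecast of 25.0 kcal/mol for the barrier in electronic energy above the minimum at the reactant end of the path at B3LYP-D3(BJ)/def2-SVP in the gas phase was 3.6 kcal/mol too high. As for the place of this saddle point, the blind forecast that the transition state would be central does not hold: at the transition state the two forming bonds stand, on average, at 37% of their change in bond order; under 40% counts as early and over 60% as late, so it is early; the per cent of the stretch measures something else, the place on the way.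

Do C6-C8 and C2-C1 change together or one after the other? The blind forecast that C6-C8 would change before C2-C1 along the path has the numbers leaning its way: they put C6-C8 ahead, though not by enough on every measure for a firm call. C6-C8 is half changed at 54% of the stretch of the path in which the bonds change, and C2-C1 is half changed at 58% of that stretch.

In how many stages does the path run? The blind forecast that the path would run in one stage holds: the path runs in one stage.

Then the bonds to look at are again C6-C8 and C2-C1: once 97% of the stretch of the path in which the bonds change lies behind, the electronic energy at B3LYP-D3(BJ)/def2-SVP in the gas phase has come to 16.3 kcal/mol below the minimum at the reactant end of the path; C6-C8 measures 1.65 Å (bond order 0.96), C2-C1 measures 1.72 Å (0.88). The path goes on beyond the point at 97% of that stretch: the energy there is still 14.5 kcal/mol above the minimum at the product end of the path. The step has a reaction energy of -30.8 kcal/mol at B3LYP-D3(BJ)/def2-SVP in the gas phase, in electronic energy, between the minima at the two ends of the path.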